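Start with what the forecaster could see, and what it could not. It had the two drawn structures, the list of bonds that change, and the level and medium of the question. It had no number at all from the calculation.

Look at the reactant, `C=[CH:4][N:6]1C[C:9](C)=[CH:2][O:7]1`. You have a five-membered ring in which N6 is bonded to O7, and N6 carries a vinyl group through C4. One methylene away from N6 sits C9, which bears a methyl group and is drawn with a double bond to C2. Now look at the product, `C=[CH:4][C@:9]1(C)C[N-:6][O+:7]=[CH:2]1`. What has moved? The vinyl group. N6-C4 breaks and C9-C4 forms, and the ring stays closed. C9 ends up with four carbon neighbours, C9-C2 drops to a single bond, and C2-O7 rises to a double bond. The drawing now puts a formal positive charge on O7 and a formal negative charge on N6. The reacting atoms N6, C4 and C9, together with the ring methylene carbon, make a ring of four in the transition state.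

How did the forecast go from there? The forecaster reasoned that separated charges on neighbouring atoms should be a poor resting place without a medium around them. It therefore expected a strongly uphill step, and it expected a late transition state that would look like the product. The forecaster thought that carrying a vinyl carbon across a single ring atom should be costly, and that the far end of the vinyl group would give the shift little orbital help. On the geometry, it expected the new carbon-carbon bond to be well on its way. The forecaster pictured the nitrogen-carbon bond as substantially stretched, and it expected that bond to be the longer of the two.

Now the calculation. The saddle point it finds has a single imaginary frequency of 574i cm-1, and the path runs in one stage. The two distances you care about come out as 1.92 Å for C9-C4 and 2.03 Å for N6-C4 at the transition state. For scale, the calculation gives N6-C4 at 1.38 Å at the reactant end of the path and C9-C4 at 1.52 Å at the product end of the path.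

How far have the bonds gone? One convention before that: by bond order is meant the Wiberg bond order in the IAO basis, by charge the IAO charge, at B3LYP-D3(BJ)/def2-SVP. With that settled, the two forming and breaking bonds have made 58% of their change in bond order on average at the transition state. The calculation also gives a synchronicity of 0.98 at the transition state.

For the energies you need a second convention: the level is M06-2X/def2-TZVP//B3LYP-D3(BJ)/def2-SVP in the gas phase and the energies are given in electronic energy, unless something else is named; a barrier is counted from the minimum at the reactant end of the path. The climb comes out as a barrier of 72.2 kcal/mol in electronic energy above the minimum at the reactant end of the path at M06-2X/def2-TZVP//B3LYP-D3(BJ)/def2-SVP in the gas phase. Beyond the saddle point the calculation gives a reaction energy of 38.5 kcal/mol in electronic energy between the minima at the two ends of the path at M06-2X/def2-TZVP//B3LYP-D3(BJ)/def2-SVP in the gas phase. Does the choice of functional matter for the climb? In the calculation, the same saddle point gives a barrier in electronic energy above the minimum at the reactant end of the path in the gas phase of 71.1 kcal/mol at B3LYP-D3(BJ)/def2-SVP, 70.3 kcal/mol at ωB97M-V/def2-TZVP and 72.2 kcal/mol at M06-2X/def2-TZVP.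

Now go through the items one at a time. On the new carbon-carbon distance: the blind forecast of 1.95 Å for C9-C4 at the transition state came out 0.03 Å too long, which counts as a hit. On the nitrogen-carbon distance: the forecast of 2.15 Å for N6-C4 came out 0.12 Å too long, which counts as a hit. On the position of the saddle point along the path: the blind forecast that the transition state would be late does not hold: this is a central transition state. On the barrier: the blind forecast of 38.0 kcal/mol for the barrier in electronic energy above the minimum at the reactant end of the path at M06-2X/def2-TZVP//B3LYP-D3(BJ)/def2-SVP in the gas phase came out 34.2 kcal/mol too low.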